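In `C[N+:1](=[CH2:7])[N-:8]C(=O)c1ccccc1` a methyl group sits on N1, a benzoyl group sits on N8, and C7 is a methylene end. The partner `C[C:5]#[CH:3]` is a terminal alkyne with a methyl group on C5 and a hydrogen on C3, and `CO[C:5]#[CH:3]` carries a methoxy group on C5 in place of that methyl group. The methyl member is drawn as `C[N+:1](=[CH2:7])[N-:8]C(=O)c1ccccc1.C[C:5]#[CH:3]>>C[N:1]1[CH2:7][C:5](C)=[CH:3][N:8]1C(=O)c1ccccc1`. In both members the bonds C7-C5 and N8-C3 form. The product `C[C:5]1=[CH:3][N:8](C(=O)c2ccccc2)[N:1](C)[CH2:7]1` holds a five-membered ring, and `CO[C:5]1=[CH:3][N:8](C(=O)c2ccccc2)[N:1](C)[CH2:7]1` holds the same ring. The one change is the group on C5, an atom that gains a bond.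

The forecaster reasoned that the benzoyl group would drain charge from N8 and leave C7 as the electron-poor end of the dipole. It reasoned that the oxygen lone pair would polarise the methoxy alkyne, with C3 the electron-rich end and C5 the electron-poor end. The forecaster argued that joining C5 to C7 and C3 to N8 would reverse the natural pairing, and that the methoxy group would work against the new bonds. The forecaster expected the methyl alkyne to be nearly unpolarised, so that the mismatch would carry little penalty. The forecaster concluded that the methyl member would have the lower barrier, and it guessed a size for the gap.

The setting, unless another is named: electronic energy, ωB97M-V/def2-TZVP//B3LYP-D3(BJ)/def2-SVP, the gas phase, with a barrier measured from the separated molecules. The blind forecast that the methyl member would have the lower barrier does not hold: the barrier in electronic energy above the separated molecules at ωB97M-V/def2-TZVP//B3LYP-D3(BJ)/def2-SVP in the gas phase for the methoxy member, 12.5 kcal/mol, is lower than that for the methyl member, 14.6 kcal/mol. In the calculation, the barrier in electronic energy above the separated molecules at ωB97M-V/def2-TZVP//B3LYP-D3(BJ)/def2-SVP in the gas phase of the methoxy member lies 2.1 kcal/mol below that of the methyl member. On the size of the gap, the blind forecast of 2.0 kcal/mol for the gap by which the methyl member would lie below the other, both barriers taken in electronic energy above the separated molecules at ωB97M-V/def2-TZVP//B3LYP-D3(BJ)/def2-SVP in the gas phase, came out 4.1 kcal/mol too large. In the same calculation, the barrier in electronic energy above the separated molecules at B3LYP-D3(BJ)/def2-SVP in the gas phase for the methoxy member, 7.9 kcal/mol, is lower than that for the methyl member, 10.0 kcal/mol.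

How do the two transition states compare? The varied group stands on C5. The bond to look at next is C7-C5. In the optimised structures, C7-C5 at the transition state of the methyl member, 2.22 Å, is longer than that bond at the transition state of the methoxy member, 2.18 Å. At the other alkyne carbon, N8-C3 at the transition state of the methyl member, 2.29 Å, is shorter than that bond at the transition state of the methoxy member, 2.42 Å. By bond order is meant the Wiberg bond order in the IAO basis, at B3LYP-D3(BJ)/def2-SVP. On that measure, the two members are about the same in the share of its change in bond order that C7-C5 has made and the share of its change in bond order that N8-C3 has made, all at the transition state. As for the position on the path, the transition state is early in both members. Where the step ends, the reaction energy in electronic energy between the separate, relaxed molecules of the two sides at ωB97M-V/def2-TZVP//B3LYP-D3(BJ)/def2-SVP in the gas phase for the methyl member, -58.7 kcal/mol, is higher than that for the methoxy member, -67.6 kcal/mol.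

Does the N8-C3 distance at the transition state go along with the barrier here?

In this pair the lower barrier in electronic energy above the separated molecules at ωB97M-V/def2-TZVP//B3LYP-D3(BJ)/def2-SVP in the gas phase goes with the longer N8-C3 distance at the transition state.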